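`[F:9][C:6][F:3].COc1ccccc1C(C)(C)[C:7]#[CH:4]>>COc1ccccc1C(C)(C)[C:7]1=[CH:4][C@:6]1([F:9])[F:3]`

`[F:9][C:6][F:3].CC(C)(c1cccc(F)c1)[C:7]#[CH:4]>>CC(C)(c1cccc(F)c1)[C:7]1=[CH:4][C@@:6]1([F:9])[F:3]`

Each of the two reactions drawn here, read from left to right, is an addition of a singlet carbene to an alkyne (a cyclopropene forms).

What stays the same in the 2-methoxyphenyl member and the 3-fluorophenyl member is the reacting core. The carbene in each case is difluorocarbene, in which C6 carries F9 and F3. The other molecule in each case is a terminal alkyne with a triple bond between C4 and C7. C4 carries the terminal hydrogen, and C7 is bonded to a saturated carbon that bears two methyl groups and a benzene ring. The new bonds are the same in the two reactions: C6-C4 forms and C6-C7 forms. No bond breaks as drawn. C4-C7 is drawn as a triple bond in the alkyne and as a double bond in the product.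

The one group that is changed stands on the benzene ring. In the 2-methoxyphenyl member it is a methoxy group, on the ring carbon next to the one that holds the saturated carbon. In the 3-fluorophenyl member it is a fluorine atom, one ring position beyond that. In each member the group is further off: it stands on none of C4, C6 and C7, nor on an atom bonded to them.

Each product is a cyclopropene, with a three-membered carbon ring. C6 holds both fluorine atoms there, C4 holds its hydrogen, and C7 holds the saturated carbon with its methyl groups and substituted benzene ring.

The zero of both barriers is the separated molecules; no lower barrier is named where the two lie within 1.0 kcal/mol; one set of geometries, from B3LYP-D3(BJ)/def2-SVP, serves both levels; the numbers compared are electronic energies in the gas phase.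

For the 2-methoxyphenyl member the barrier at B3LYP/def2-SVP is 9.6 kcal/mol, for the 3-fluorophenyl member it is 10.1 kcal/mol; with 0.5 kcal/mol between the two, the barriers are too close to call.

The 2-methoxyphenyl member's barrier stands at 4.0 kcal/mol and the 3-fluorophenyl member's at 5.7 kcal/mol at B3LYP-D3(BJ)/def2-SVP: the 2-methoxyphenyl member has the lower one, by 1.7 kcal/mol.

The 2-methoxyphenyl member's barrier moves by -5.6 kcal/mol from B3LYP/def2-SVP to B3LYP-D3(BJ)/def2-SVP, the 3-fluorophenyl member's by -4.4 kcal/mol: the gap (the 3-fluorophenyl member's barrier less the 2-methoxyphenyl member's) goes from +0.5 kcal/mol to +1.7 kcal/mol and so moves by 1.2 kcal/mol.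

Across 44 counted pairs of 32 reactions in this class, the median size of a barrier's move is 4.4 kcal/mol, that of a gap's move 0.5 kcal/mol; 0.8 kcal/mol or less holds for eight of ten gaps; the order that is called at B3LYP/def2-SVP, in 12 pairs, stands at B3LYP-D3(BJ)/def2-SVP in 10, is turned round in none and is too close to call in 2; this pair is among those counted.

Should a further pair of this class come up, the gap at B3LYP/def2-SVP carries over to B3LYP-D3(BJ)/def2-SVP as it is, within 0.8 kcal/mol in eight cases of ten; a barrier by itself moves by 4.4 kcal/mol in the median, at least twice as far as a gap (0.5 kcal/mol); how true either level is lies outside these numbers.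

This pair's own move of the gap, 1.2 kcal/mol, lies beyond the 0.8 kcal/mol of eight in ten; at B3LYP/def2-SVP the two are too close to call; at B3LYP-D3(BJ)/def2-SVP the 2-methoxyphenyl member has the lower barrier.

How often such an estimate holds was counted on some computed cases of the class; for further cases it may hold less often.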